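`C1CC1[C@H:2]1[N:5]=[CH:8][CH2:9]1`

C2 carries a cyclopropyl group and one hydrogen, and as drawn it is a stereocentre. Its ring neighbour N5 bears no hydrogen and no group. C8 carries one hydrogen, and C9 is a methylene end. C2, N5, C8 and C9 make up a four-membered ring with a double bond between N5 and C8. The reaction as drawn is `C1CC1[C@H:2]1[N:5]=[CH:8][CH2:9]1>>C1CC1/[CH:2]=[N:5]\[CH:8]=[CH2:9]`.

Which bonds have to change to get from the left side to the right? C9-C2 breaks and the four-membered ring opens. C8-N5 drops to a single bond, while N5-C2 and C9-C8 each rise to a double bond. The cyclopropyl group stays on C2 throughout, and C2 keeps its hydrogen. As drawn, from left to right, this step is a four-electron ring opening of a 1-azetine.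

How high is the saddle point of this step, and how far does that number differ from level to level? The saddle point and the minima on both sides were optimised at B3LYP-D3(BJ)/def2-SVP. Every other level named below is a single point on those geometries. Energies are given in electronic energy at B3LYP-D3(BJ)/def2-SVP in the gas phase, unless something else is named, and a barrier is counted from the reactant at its lowest located minimum.

What does each single point do to the barrier? Take M06-2X/6-31G(d) to begin with. In electronic energy in the gas phase, the change from B3LYP-D3(BJ)/def2-SVP to M06-2X/6-31G(d)//B3LYP-D3(BJ)/def2-SVP raises the barrier, counted from the reactant at its lowest located minimum, by 5.0 kcal/mol.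

Then comes PBE0-D3(BJ)/def2-TZVP. In electronic energy in the gas phase, the change from B3LYP-D3(BJ)/def2-SVP to PBE0-D3(BJ)/def2-TZVP//B3LYP-D3(BJ)/def2-SVP raises the barrier, counted from the reactant at its lowest located minimum, by 1.6 kcal/mol.

Next stands ωB97M-V/def2-TZVP, with the same basis set. In electronic energy in the gas phase, the change from B3LYP-D3(BJ)/def2-SVP to ωB97M-V/def2-TZVP//B3LYP-D3(BJ)/def2-SVP raises the barrier, counted from the reactant at its lowest located minimum, by 3.1 kcal/mol.

One single point remains. In electronic energy in the gas phase, the change from B3LYP-D3(BJ)/def2-SVP to ωB97X-D/def2-SVP//B3LYP-D3(BJ)/def2-SVP raises the barrier, counted from the reactant at its lowest located minimum, by 5.6 kcal/mol.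

What, then, are the barriers themselves, level by level? With the saddle point and the minima on both sides kept as optimised at B3LYP-D3(BJ)/def2-SVP, the barrier in electronic energy above the reactant at its lowest located minimum in the gas phase comes to 36.9 kcal/mol at B3LYP-D3(BJ)/def2-SVP, 41.9 kcal/mol at M06-2X/6-31G(d), 38.5 kcal/mol at PBE0-D3(BJ)/def2-TZVP, 40.0 kcal/mol at ωB97M-V/def2-TZVP and 42.5 kcal/mol at ωB97X-D/def2-SVP.

Where does the product lie against the reactant? The calculation gives a -8.7 kcal/mol reaction energy in electronic energy between the separate, relaxed molecules of the two sides at B3LYP-D3(BJ)/def2-SVP in the gas phase. The sequence of single points opens with a -3.4 kcal/mol reaction energy in electronic energy between the separate, relaxed molecules of the two sides at M06-2X/6-31G(d)//B3LYP-D3(BJ)/def2-SVP in the gas phase, and next stands a -4.9 kcal/mol reaction energy in electronic energy between the separate, relaxed molecules of the two sides at PBE0-D3(BJ)/def2-TZVP//B3LYP-D3(BJ)/def2-SVP in the gas phase. The sequence closes with a -3.8 kcal/mol reaction energy in electronic energy between the separate, relaxed molecules of the two sides at ωB97M-V/def2-TZVP//B3LYP-D3(BJ)/def2-SVP in the gas phase and a -2.5 kcal/mol reaction energy in electronic energy between the separate, relaxed molecules of the two sides at ωB97X-D/def2-SVP//B3LYP-D3(BJ)/def2-SVP in the gas phase.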